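The question is to follow the step `[OH+]=C([C:3](F)=[CH2:2])[C:6](Cl)=[CH2:4]>>OC1=[C:6](Cl)[CH2:4][CH2:2][C+:3]1F` along its path and to state how high its barrier is. The reactant is an open chain of five carbons, and the central carbon carries the protonated carbonyl oxygen, which holds the formal positive charge. Next to that carbon stand C3 and C6. C3 bears a fluorine and a double bond to C2; C6 bears a chlorine and a double bond to C4. C2 and C4 are methylene ends, with no substituent on either of them, and they are the two termini of the chain. A bond between the two termini closes a ring, so the drawn product holds a five-membered ring. In that product the fluorine still stands on C3, which now holds the formal positive charge, and the chlorine still stands on C6. The oxygen carries a hydrogen there and is joined by a single bond to the central carbon, and that carbon has a double bond to C6. Read as drawn, C2-C4 forms, C2-C3 drops to a single bond and C6-C4 drops to a single bond.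

The step drawn here, read from left to right, is a Nazarov cyclisation.

Barriers are counted from the minimum at the reactant end of the path; unless something else is named they are given in electronic energy, in the gas phase, at B3LYP-D3(BJ)/def2-SVP. By bond order is meant the Wiberg bond order in the IAO basis. The bond to watch in the calculation is C2-C4. 24% into the stretch of the path in which the bonds change, the electronic energy at B3LYP-D3(BJ)/def2-SVP in the gas phase stands at 11.1 kcal/mol above the minimum at the reactant end of the path; C2-C4 is 2.50 Å long (bond order 0.19).

Where does the transition state lie? The transition state lies at 42% of the stretch of the path in which the bonds change. How far has the bond change come there? Judged by how far the bond change has come at the transition state, 34% (under 40% early, over 60% late), the transition state is early; the per cent of the stretch says where it lies on the way, which is another measure. How high is the barrier? The calculation gives a 13.7 kcal/mol barrier in electronic energy above the minimum at the reactant end of the path at B3LYP-D3(BJ)/def2-SVP in the gas phase. Beside it stands a 14.5 kcal/mol barrier in electronic energy above the minimum at the reactant end of the path at ωB97M-V/def2-TZVP//B3LYP-D3(BJ)/def2-SVP in the gas phase. And where is C2-C4 half changed? C2-C4 is half changed at 53% of the stretch of the path in which the bonds change. The path has a single stage.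

Then look again at the atoms C2 and C4 on the path. 97% into the stretch of the path in which the bonds change, the electronic energy at B3LYP-D3(BJ)/def2-SVP in the gas phase stands at 13.7 kcal/mol below the minimum at the reactant end of the path; C2-C4 is 1.60 Å long (bond order 0.93). At 97% of that stretch the path is not yet at its end: the energy there lies 9.4 kcal/mol above the minimum at the product end of the path. The step has a reaction energy in electronic energy between the minima at the two ends of the path at B3LYP-D3(BJ)/def2-SVP in the gas phase that comes to -23.1 kcal/mol.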